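The forecaster saw two drawn reactants, the drawn product and the list of bonds that change. It saw no geometry, no energy and no bond order. The reaction is `C[C:6]#[C:5]O.C[C:7](N)=[O:3]>>C[C:6]1=[C:5](O)[O:3][C:7]1(C)N`, and partner A is `C[C:7](N)=[O:3]`, which bears O3 and C7, and partner B is `C[C:6]#[C:5]O`, which bears C5 and C6. As drawn, C7-C6 forms and O3-C5 forms, so a ring of four atoms closes in the product. In the same step C7-O3 drops to a single bond, and the triple bond of the alkyne is drawn as a double bond in the ring.

From these structures the forecaster reasoned that two pi systems joining in this way would have no cheap orbital route. It reasoned that the transition state should therefore be polarized and heavily distorted. The forecaster thought that the hydroxyl group on C5 would push electron density onto C6, and that C7 would be the site to receive it. It expected the carbon-carbon contact to be the tighter of the two at the saddle point, with the oxygen-carbon contact expected to be the wider one. The forecaster argued that the amino group on C7 would blunt the carbonyl carbon as an electrophile. Because of that, and because distortion was expected to come before bonding could pay for it, the barrier was guessed to be costly. The forecaster pictured bending at the alkyne and pyramidalization at C7, and it concluded that the transition state would be central.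

The geometry comes first. The optimised saddle point, where the reacting atoms form a ring of four atoms, has C7-C6 measuring 2.69 Å at the transition state. The forecast of 1.95 Å for C7-C6 was 0.74 Å too short. The other new contact appears with O3-C5 measuring 1.52 Å. On this distance, the forecast of 2.10 Å for O3-C5 was 0.58 Å too long.

How far each bond has changed needs a definition: by bond order is meant the Wiberg bond order in the IAO basis, by charge the IAO charge, at B3LYP-D3(BJ)/def2-SVP. On that scale C7-C6 has covered 9% of the way to its product bond order at the transition state, while O3-C5 has covered 67% of the way to its product bond order. Averaged, the two forming bonds have made 38% of their change in bond order on average. As to where the saddle point lies along the path, the blind forecast that the transition state would be central does not hold: the transition state is early.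

The energies need their convention as well: the level is ωB97M-V/def2-TZVP//B3LYP-D3(BJ)/def2-SVP in the gas phase and the energies are given in electronic energy, unless something else is named; a barrier is counted from the separated molecules. Splitting the barrier between the two molecules, the calculation finds that the electronic distortion energy of partner A at B3LYP-D3(BJ)/def2-SVP in the gas phase, 6.5 kcal/mol, is smaller than that of partner B, 57.2 kcal/mol. Against this cost stands an electronic interaction energy of -21.5 kcal/mol between the two distorted partners at the transition state at B3LYP-D3(BJ)/def2-SVP in the gas phase. For the height of the saddle point itself, the result is a barrier of 42.7 kcal/mol in electronic energy above the separated molecules at ωB97M-V/def2-TZVP//B3LYP-D3(BJ)/def2-SVP in the gas phase. The blind forecast of 38.0 kcal/mol for the barrier in electronic energy above the separated molecules at ωB97M-V/def2-TZVP//B3LYP-D3(BJ)/def2-SVP in the gas phase was 4.7 kcal/mol too low.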